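`N#C[C:4]1=[C:2](C#N)[C@H:6]2[CH2:11][CH2:10][C@@H:9]1[CH:7]=[C:3]2c1ccccc1`

C6-C11 and C9-C10 are the two bonds that must break in the reaction `N#C[C:4]1=[C:2](C#N)[C@H:6]2[CH2:11][CH2:10][C@@H:9]1[CH:7]=[C:3]2c1ccccc1>>N#C[c:4]1[c:2](C#N)[cH:6][c:3](-c2ccccc2)[cH:7][cH:9]1.[CH2:11]=[CH2:10]`. As drawn, from left to right, this step is a retro-Diels-Alder loss of an alkene from a bicyclooctadiene to an arene. The reactant is one bicyclic molecule with C6 and C9 as its bridgeheads, each carrying a hydrogen and linked to the other by three two-carbon bridges. One bridge is C2 and C4, joined by a double bond, with a cyano group on each carbon. The second is C3 and C7, also joined by a double bond, with a phenyl group on C3 and a hydrogen on C7. The third is the pair of methylene carbons C10 and C11, joined by a single bond, with C11 attached to C6 and C10 attached to C9. The product side holds two separate molecules. One is ethene, built from C10 and C11 alone: C10-C11 rises to a double bond. The other is a benzene ring, read round as C4, C2, C6, C3, C7, C9. No new bond joins atoms that were apart in the reactant. C6 and C9 each have four neighbours on the reactant side and three on the product side. C2-C4 and C7-C3, drawn double in the reactant, are bonds of the benzene ring in the product, and so are C6-C2, C6-C3, C4-C9 and C9-C7, drawn single in the reactant. In the product, the cyano groups stand on neighbouring ring carbons, and the phenyl-bearing C3 stands para to C4 and meta to C2. The comparison is of electronic energies in the gas phase; one set of geometries, optimised at B3LYP-D3(BJ)/def2-SVP, serves both levels; each reaction energy is taken between the separate, relaxed molecules of the two sides. At B3LYP/def2-SVP this step's reaction energy is -3.4 kcal/mol; at B3LYP-D3(BJ)/def2-SVP it is 4.3 kcal/mol; the shift is +7.7 kcal/mol; the two levels give the reaction energy opposite signs. Among the 149 steps counted for this class, the same change of level shifts the reaction energy by +8.0 kcal/mol in the median, by +7.2 kcal/mol to +9.4 kcal/mol in eight of ten; this step, one of those counted, lies inside that span. On a further step of the class, the class's rule gives that step's reaction energy at B3LYP-D3(BJ)/def2-SVP as the one at B3LYP/def2-SVP plus 8.0 kcal/mol, allowing 1.4 kcal/mol, that span's farthest reach from its median; such a margin covers the move from one level to the other and says nothing of the error left at the second. This step by the rule: -3.4 kcal/mol plus 8.0 kcal/mol comes to 4.6 kcal/mol, where B3LYP-D3(BJ)/def2-SVP gives 4.3 kcal/mol; the difference, 0.3 kcal/mol, is inside the margin.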